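Notes to self on `N[C:2](O/[CH:5]=[CH:7]/O)=[O:1]>>N[C:2]12O[CH:5]1[CH:7](O)[O:1]2`. What the forecaster could see: the two drawn structures, the list of bonds that change, and the method that was going to be used. What it could not see: any number from the calculation.

Reading the drawing myself. The reactant `N[C:2](=[O:1])O/[CH:5]=[CH:7]/O` has a carbamate carbon C2 that carries an amino group, the carbonyl oxygen O1 and an ester oxygen. That ester oxygen links C2 to the alkene carbon C5, and C5 is double-bonded to C7, which carries a hydroxyl group. In the product `N[C:2]12[O:1][CH:7](O)[CH:5]1O2` C2-C5 forms and C7-O1 forms. C2, the ester oxygen and C5 then make a three-membered ring, and C2, C5, C7 and O1 make a four-membered ring fused to it. The reacting atoms at the saddle point are these four, in a ring of four atoms.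

Now the forecast. The forecaster reasoned that the small fused bicycle in the product would be very costly. It thought that the carbamate and the enol would both give up their delocalisation and that nothing in the reactant would pay this back. The forecaster concluded that the step should be steeply uphill, so the transition state should be late and look like the product. It argued that a ground-state addition of a carbonyl across an alkene should be orbitally disfavoured, so the barrier was expected to exceed ordinary pericyclic values. On the lengths, the forecaster reasoned that the short tether would keep C2 and C5 close from the start. It pictured the C7 hydroxyl pushing electrons toward an electrophilic C2, so the carbon-carbon contact should be the more developed one while C7-O1 should trail. Even so, its guessed lengths for the two contacts would leave C7-O1 slightly the shorter.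

On to the computed geometry. The optimised saddle point has C2-C5 measuring 1.89 Å at the transition state. The forecast of 1.95 Å for C2-C5 came out 0.06 Å too long, which counts as a hit. The other forming contact appears as C7-O1 measuring 1.53 Å. For this carbon-oxygen distance, the forecast of 1.90 Å for C7-O1 came out 0.37 Å too long.

How far along are the bonds? A convention for that: the bond orders are of Wiberg's kind, in the IAO basis and the charges are IAO charges, at B3LYP-D3(BJ)/def2-SVP. By that count C2-C5 has made 45% of its change in bond order at the transition state, and C7-O1 has made 85% of its change in bond order. The forecast that C2-C5 would be the more developed contact, with C7-O1 trailing, does not hold. On average the two forming bonds stand at 65% of their change in bond order. As to where the saddle point lies on the path, the blind forecast that the transition state would be late holds: the transition state is late.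

Energies come at the end. The convention: what follows is electronic energy at ωB97M-V/def2-TZVP on geometries from B3LYP-D3(BJ)/def2-SVP in the gas phase wherever nothing else is named, with each barrier counted from the minimum at the reactant end of the path. The product end lies at a reaction energy in electronic energy between the minima at the two ends of the path at ωB97M-V/def2-TZVP//B3LYP-D3(BJ)/def2-SVP in the gas phase that comes to 42.9 kcal/mol. The climb itself comes out as a 69.5 kcal/mol barrier in electronic energy above the minimum at the reactant end of the path at ωB97M-V/def2-TZVP//B3LYP-D3(BJ)/def2-SVP in the gas phase. Against that number, the blind forecast of 58.0 kcal/mol for the barrier in electronic energy above the minimum at the reactant end of the path at ωB97M-V/def2-TZVP//B3LYP-D3(BJ)/def2-SVP in the gas phase came out 11.5 kcal/mol too low.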